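The groups on the reacting atoms can be read off the step as drawn: `[CH:5]#[N+:6][NH-:1].CC(=O)N(C)[C:9](C)=[CH2:8]>>CC(=O)N(C)[C@:9]1(C)[CH:5]=[N:6][NH:1][CH2:8]1`. As drawn, from left to right, this step is a 1,3-dipolar cycloaddition of a nitrile imine to an alkene. The nitrile imine `[CH:5]#[N+:6][NH-:1]` is a chain of three heavy atoms with hydrogen as its sole substituent. C5 at one end bears one hydrogen and is joined to N6 by a triple bond. N6 in the middle bears the formal positive charge and carries no hydrogen. N1 at the other end bears one hydrogen and the formal negative charge, and a single bond joins it to N6. The alkene `[CH2:8]=[C:9](C)N(C)C(C)=O` has two unlike ends. C8 is a terminal methylene carbon with two hydrogens. C9 carries a methyl group and an amide nitrogen, and that nitrogen in turn carries another methyl group and an acetyl group. Two bonds form between the molecules. C5-C9 joins the end carbon of the nitrile imine to the substituted carbon of the alkene, and N1-C8 joins the end nitrogen to the methylene carbon. C5-N6 drops to a double bond, and C9-C8 drops to a single bond. At the saddle point the reacting atoms C5, N6, N1, C8 and C9 form a ring of five atoms. The product `CC(=O)N(C)[C@:9]1(C)[CH:5]=[N:6][NH:1][CH2:8]1` holds a new five-membered ring, and its formal charges are gone. N1 keeps its hydrogen, and C9 is now a stereocentre bearing the methyl group, the amide nitrogen, C5 and C8, drawn in one configuration. Both barriers are electronic energies in the gas phase, counted from the separated molecules, on geometries from B3LYP-D3(BJ)/def2-SVP. This step's barrier is 9.5 kcal/mol at B3LYP-D3(BJ)/def2-SVP and 12.9 kcal/mol at ωB97M-V/def2-TZVP: it moves by +3.4 kcal/mol. The class's own record, 173 steps computed alike: a median move of +3.7 kcal/mol, eight of ten from +3.0 kcal/mol to +5.3 kcal/mol: this step lies inside that span. A next step of this class computed alike: its barrier at B3LYP-D3(BJ)/def2-SVP plus the class's median, give or take 1.6 kcal/mol, is what to expect at ωB97M-V/def2-TZVP: it held in eight of ten or more of these steps. On this step itself 9.5 kcal/mol with the median added gives 13.2 kcal/mol, 0.3 kcal/mol from the 12.9 kcal/mol at ωB97M-V/def2-TZVP: within that allowance.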